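`CC(=O)N(C)[C:8]1=[CH:4][CH:1]=[CH:6][C@H:2]1[SiH:5](C)C`

Two groups sit on neighbouring ring carbons of this cyclopentadiene, a dimethylsilyl group on C2 and an amide nitrogen on C8: `CC(=O)N(C)[C:8]1=[CH:4][CH:1]=[CH:6][C@H:2]1[SiH:5](C)C>>CC(=O)N(C)[C:8]1=[CH:2][C@H:6]([SiH:5](C)C)[CH:1]=[CH:4]1`. As drawn, from left to right, this step is a [1,5]-sigmatropic shift of a silyl group around a cyclopentadiene ring. The ring of the reactant has five carbons. C2 is the one saturated carbon among them: it carries a hydrogen and the silicon Si5, and it is drawn as a stereocentre. Si5 bears two methyl groups and a hydrogen of its own. The nitrogen on C8 bears a methyl group and an acetyl group, and C8 carries no hydrogen. C4, C1 and C6 carry one hydrogen each. The two double bonds of the ring lie between C4 and C8 and between C1 and C6, joined through the single bond between C4 and C1. C2 has two ring neighbours, C8 with the nitrogen and C6 with its hydrogen, and C6 is the one that receives the silicon. Si5-C2 breaks and Si5-C6 forms. The other four changes lie in the ring: C2-C8 rises to a double bond, C1-C4 rises to a double bond, C6-C1 drops to a single bond, and C4-C8 drops to a single bond. Nothing enters or leaves the molecule, and reactant and product are isomers. The product, `CC(=O)N(C)[C:8]1=[CH:2][C@H:6]([SiH:5](C)C)[CH:1]=[CH:4]1`, has its new double bonds at C2-C8 and C1-C4. C6 is now the saturated ring carbon and a stereocentre, bearing a hydrogen and the dimethylsilyl group, and C2 bears a single hydrogen and stands between the carbon with the silicon and the carbon with the nitrogen. Both barriers are electronic energies in the gas phase, counted from the reactant at its lowest located minimum, on geometries from B3LYP-D3(BJ)/def2-SVP. At M06-2X/def2-TZVP this step's barrier is 13.4 kcal/mol, at ωB97M-V/def2-TZVP 14.2 kcal/mol: a move by +0.8 kcal/mol. Eight of ten of the 212 steps of its class computed alike show a move between +0.7 kcal/mol and +1.1 kcal/mol, with a median of +1.0 kcal/mol: this step lies inside that span. Add the class's median to a barrier at M06-2X/def2-TZVP: in eight of ten or more of these steps the sum lay within 0.3 kcal/mol of the barrier at ωB97M-V/def2-TZVP; on a next step of the class allow for as much. On this step itself 13.4 kcal/mol with the median added gives 14.4 kcal/mol, 0.2 kcal/mol from the 14.2 kcal/mol at ωB97M-V/def2-TZVP: within that allowance.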